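What could the forecaster see? Only the drawn structures, the list of changing bonds, the level and the medium. No number of the calculation. I take the same view before I go on.

The reactant is `[H]/N=[C:7](\[N:4]=[C:2](/N)O)[CH2:9]O`. The product is `N=[C:7]=[N:4][C:2](N)(O)[CH2:9]O`. I read the drawings. In the reactant C9 is the hydroxymethyl carbon and it is bonded to C7. C7 is bonded to N4, and N4 is bonded to C2. In the product C9 is bonded to C2. The bond C9-C2 forms. The bond C9-C7 breaks. The reacting atoms C9, C7, N4 and C2 make a ring of four atoms at the transition state. That much is plain reading.

Now the forecast. The forecaster reasoned that this is an alkyl shift over a three-atom unit with no good orbital match. It reasoned that the migrating carbon has no pi system to assist it, and that its hydroxy group should give little support. The forecaster pictured a tight four-centre arrangement with C9 partly bonded to both termini. It thought that the amino and hydroxy groups on C2 would help somewhat, and that the lone pair on N4 would ease the departure from C7. The forecaster concluded that the cost of breaking a carbon-carbon bond with only weak compensation would stay large. On geometry, the forecaster argued that both changing bonds are carbon-carbon single bonds of like strength. It expected both partial bonds to be stretched alike, with the breaking one slightly the longer. It expected a central transition state.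

I turn to the saddle point itself. The calculation gives 2.21 Å for C9-C2 and 2.16 Å for C9-C7 at the transition state. I want to know how much bonding is left in each. A word on definitions: bond orders are Wiberg bond orders in the IAO basis and charges are IAO charges, at B3LYP-D3(BJ)/def2-SVP on the data set's geometries. The calculation gives C9-C2 with a bond order of 0.30 at the transition state and C9-C7 with a bond order of 0.34. On how far each has come: C9-C2 has made 31% of its change in bond order, and C9-C7 has made 65% of its change in bond order. Across the pair, on average the two forming and breaking bonds stand at 48% of their change in bond order. The bridge changes as well: the calculation gives C7-N4 with a bond order of 1.44 and C2-N4 with a bond order of 1.09. For the charges it gives C9 with a charge of -0.23 e, C7 with a charge of 0.33 e and C2 with a charge of 0.51 e.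

Now I need energies. The convention: barriers are counted from the reactant as the data set optimised it on its own; unless something else is named they are given in electronic energy, in the gas phase, at B3LYP-D3/TZVP. The energies are the RGD1 data set's own, at B3LYP-D3/TZVP; the set assigned the saddle point to this reaction with a trained classifier and reports no path followed from it at a DFT level; bond orders and charges are ours, at B3LYP-D3(BJ)/def2-SVP on the data set's geometries. The calculation gives a barrier of 81.1 kcal/mol in electronic energy at B3LYP-D3/TZVP in the gas phase (above the reactant as the data set optimised it on its own). Between the two sides it gives a 12.4 kcal/mol reaction energy in electronic energy at B3LYP-D3/TZVP in the gas phase (between the molecules of the two sides, each as the data set optimised it on its own). For the way back it gives a reverse barrier in electronic energy at B3LYP-D3/TZVP in the gas phase (above the product as the data set optimised it on its own) that comes to 68.7 kcal/mol.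

I go item by item. On the barrier: the blind forecast of 55.0 kcal/mol for the barrier in electronic energy at B3LYP-D3/TZVP in the gas phase (above the reactant as the data set optimised it on its own) lies 26.1 kcal/mol under the calculated value. On the forming bond: the blind forecast of 2.05 Å for C9-C2 at the transition state is 0.16 Å shorter than the calculated value. On the breaking bond: the forecast of 2.10 Å for C9-C7 is 0.06 Å shorter than the calculated value and counts as a hit. On the position of the saddle point: the blind forecast that the transition state would be central holds: the saddle point is central.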